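Read the reactant `C[O:5][C:4](C)(O)[CH:3](C)[OH:7]` as drawn. C4 carries a methyl group, a hydroxyl group and the methoxy oxygen O5. Its neighbour C3 carries a methyl group, a hydrogen and the hydroxyl oxygen O7. In the product `C[O:5][CH:3](C)[C:4](C)(O)[OH:7]` the two oxygens have changed places: O5 with its methyl group sits on C3, and O7 sits on C4 next to the hydroxyl group that was there from the beginning. Four bonds are involved. C4-O5 breaks and C3-O7 breaks, while C3-O5 forms and C4-O7 forms. The carbon-carbon bond between C3 and C4 is drawn single on both sides, so the reacting atoms C3, C4, O5 and O7 make up a ring of four at the saddle point.

What would one say about this step from the drawing alone? The forecaster reasoned that a double swap between two saturated carbons should be costly, because both oxygens would have to bridge at once through long, weakly made bonds. It thought the two sides would differ hardly at all in energy, so that the product would give the barrier no relief. The forecaster argued that C4 should bear positive character better than C3, since C4 has two oxygens on it. It expected O7 to reach over toward C4 with its bond to C3 stretched. The forecaster judged that the forming bond from O7 would be the longer of the two bonds at O7. It concluded that the breaking bond should have shifted further in bond order than the forming one.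

Now the geometry of the saddle point. The calculation gives C4-O7 at 2.06 Å and C3-O5 at 1.98 Å and C4-O5 at 2.10 Å and C3-O7 at 1.94 Å at the transition state. On the forming bond at O7: the forecast of 2.05 Å for C4-O7 was 0.01 Å too short, which counts as a hit. On the breaking bond at O7: the forecast of 1.90 Å for C3-O7 was 0.04 Å too short, which counts as a hit. Within the pair of breaking bonds, C3-O7 at the transition state, 1.94 Å, is shorter than C4-O5, 2.10 Å.

Distances say where the atoms are; how much bonding each contact holds is a separate question. For what comes next, by bond order is meant the Wiberg bond order in the IAO basis, by charge the IAO charge, at B3LYP-D3(BJ)/def2-SVP on the data set's geometries. The two breaking bonds compare like this: the bond order of C3-O7 at the transition state, 0.40, is larger than that of C4-O5, 0.23. For the two forming bonds, the bond order of C4-O7 at the transition state, 0.28, is smaller than that of C3-O5, 0.35. Set against the bond orders of reactant and product, C4-O5 has made 77% of its change in bond order at the transition state, and C3-O7 has made 60% of its change in bond order. On the forming side, C4-O7 has made 27% of its change in bond order, and C3-O5 has made 35% of its change in bond order. At each carbon one can compare the oxygen that is given up with the one that is taken on. At C4, at the transition state, C4-O5 is further along than C4-O7. At C3, at the transition state, C3-O7 is further along than C3-O5. On the two bonds of O7: the blind forecast that C3-O7 would be further along than C4-O7 at the transition state holds: at the transition state, C4-O7 is less advanced than C3-O7. Over the whole ring, on average the four forming and breaking bonds stand at 50% of their change in bond order at the transition state, and this is a central transition state. The calculation also gives a synchronicity of 0.75 at the transition state.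

Where does the charge sit in this four-membered ring? On the two carbons the calculation puts 0.44 e on C4 at the transition state and 0.12 e on C3. The two oxygens carry -0.58 e on O5 and -0.70 e on O7.

That leaves the energies. A word on the convention: barriers are counted from the reactant as the data set optimised it on its own; unless something else is named they are given in electronic energy, in the gas phase, at B3LYP-D3/TZVP. The RGD1 data set gives the energies, at B3LYP-D3/TZVP; ours, on the set's geometries, are the bond orders and charges, at B3LYP-D3(BJ)/def2-SVP; the set assigned the saddle point to this reaction with a trained classifier, and it reports no path followed from it at a DFT level. For the swap as written the calculation gives a barrier in electronic energy at B3LYP-D3/TZVP in the gas phase (above the reactant as the data set optimised it on its own) that comes to 74.5 kcal/mol. On the height of the barrier: the blind forecast of 58.0 kcal/mol for the barrier in electronic energy at B3LYP-D3/TZVP in the gas phase (above the reactant as the data set optimised it on its own) was 16.5 kcal/mol too low. Between the two sides the calculation finds a reaction energy of -3.4 kcal/mol in electronic energy at B3LYP-D3/TZVP in the gas phase (between the molecules of the two sides, each as the data set optimised it on its own). At this level the calculation puts the two sides further apart in energy than was forecast. For the way back it gives a reverse barrier of 77.9 kcal/mol in electronic energy at B3LYP-D3/TZVP in the gas phase (above the product as the data set optimised it on its own).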